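The forecaster could see the drawing and the list of changing bonds, and it could see no number of the calculation. The drawing is this: `C[C:6]1=[C:7](F)[CH2:3][N:8]=[N:5][CH2:9]1>>C[C:6]([C:7](F)=[CH2:3])=[CH2:9].[N:8]#[N:5]`.

What does the reactant hold? The reactant `C[C:6]1=[C:7](F)[CH2:3][N:8]=[N:5][CH2:9]1` is a ring of six atoms. Going round it, one meets C6, C7, C3, N8, N5 and C9, and C9 is joined back to C6. A methyl group sits on C6 and a fluorine atom on C7, and these two carbons share a carbon-carbon double bond. N5 and N8 share a nitrogen-nitrogen double bond. C3 and C9 are the two methylene carbons, and each stands between an alkene carbon and a nitrogen. The substituents stand on C6 and C7, while C3 and C9 carry hydrogens alone.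

What does each part of the ring become? C3-N8 and C9-N5 break, and the two nitrogens leave as `[N:8]#[N:5]`, with N5-N8 ending as its triple bond. C3-C7 rises to a double bond, C6-C9 rises to a double bond, and C7-C6 drops to a single bond. What remains is `[CH2:9]=[C:6](C)[C:7](=[CH2:3])F`. In this chain C3 and C9 are the two methylene ends, C7 still bears the fluorine atom and C6 still bears the methyl group.

As drawn, from left to right, this step is a retro-Diels-Alder loss of dinitrogen from a 3,6-dihydropyridazine to a diene.

What might someone make of this with the structures alone? The forecaster reasoned that the step would run strongly downhill because dinitrogen would be an exceptionally stable fragment. It reasoned that the conjugated diene left behind would add to that driving force. A step that steep should have its transition state shifted toward the reactant. The forecaster concluded that the geometry would look early. It expected C3-N8 and C9-N5 to be stretched moderately past their normal length. The barrier should lie beneath what an unassisted homolysis of a carbon-nitrogen bond would cost. The forecaster concluded with a figure for the barrier and a distance for each of the two bonds.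

How high is the climb, then? Energies are given in electronic energy at ωB97M-V/def2-TZVP//B3LYP-D3(BJ)/def2-SVP in the gas phase, unless something else is named, and a barrier is counted from the reactant at its lowest located minimum. Over the whole step, the calculation finds a reaction energy of -38.9 kcal/mol in electronic energy between the separate, relaxed molecules of the two sides at ωB97M-V/def2-TZVP//B3LYP-D3(BJ)/def2-SVP in the gas phase. The path has a single stage. The path crosses a structure with a single imaginary frequency of 535i cm-1. The climb comes out as a barrier of 13.7 kcal/mol in electronic energy above the reactant at its lowest located minimum at ωB97M-V/def2-TZVP//B3LYP-D3(BJ)/def2-SVP in the gas phase. The blind forecast of 27.0 kcal/mol for the barrier in electronic energy above the reactant at its lowest located minimum at ωB97M-V/def2-TZVP//B3LYP-D3(BJ)/def2-SVP in the gas phase came out 13.3 kcal/mol too high.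

How far do the two carbon-nitrogen bonds stretch on the way to the top? The optimised structures have C3-N8 at 1.50 Å at the reactant end of the path, then C3-N8 at 1.88 Å at the transition state. The forecast of 2.18 Å for C3-N8 came out 0.30 Å too long. For the other breaking bond the calculation has C9-N5 at 1.49 Å at the reactant end of the path, then C9-N5 at 1.80 Å at the transition state. The forecast of 2.12 Å for C9-N5 came out 0.32 Å too long. Set side by side, C9-N5 at the transition state, 1.80 Å, is shorter than C3-N8, 1.88 Å.

How far has the bonding changed at that point, and how does the charge on the nitrogens stand? The charges are IAO charges and the bond orders are of Wiberg's kind, in the IAO basis, at B3LYP-D3(BJ)/def2-SVP. The two breaking bonds show a C3-N8 bond order of 0.57 at the transition state and a C9-N5 bond order of 0.61. Along the carbon chain the structure carries a C3-C7 bond order of 1.27, a C6-C9 bond order of 1.25 and a C7-C6 bond order of 1.49. Between the two nitrogens stands an N5-N8 bond order of 2.35. The path has N5 with a charge of -0.09 e at the reactant end of the path, then N5 with a charge of -0.06 e at the transition state. Its neighbour shows N8 with a charge of -0.10 e at the reactant end of the path, then N8 with a charge of -0.07 e at the transition state.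

Where, then, does the top of the path lie between the two ends? Measured in bond order, C3-N8 has made 41% of its change in bond order, and C9-N5 has made 37% of its change in bond order. Of the stretching of the two breaking bonds in the imaginary mode, C3-N8 makes up 52%. C3-N8 and C9-N5 are about equally far along at the transition state. The two breaking bonds have made 39% of their change in bond order on average at the transition state. The blind forecast that the transition state would be early holds: the transition state is early.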